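The drawing `CCCCC[S@@H+:9][Si-:1](C)C>>CCCCC[S:9][SiH:1](C)C` places a straight pentyl chain on sulfur S9 and two methyl groups on silicon Si1. The step drawn here, read from left to right, is a shift of a hydrogen from sulfur to silicon in the Lewis adduct of a silylene with a single thiol molecule, the second half of the insertion into the S-H bond, computed in the gas phase. In the reactant S9 carries three substituents, the pentyl chain through its terminal methylene carbon, H9 and Si1, and it bears the formal positive charge. Si1 carries S9 and the two methyl groups, bears the formal negative charge and has no hydrogen. The two formal charges stand on neighbouring atoms, and the molecule is neutral overall. One bond breaks, S9-H9, and one forms, Si1-H9. In the product neither atom bears a formal charge: S9 has two substituents, the pentyl chain and Si1, and Si1 now bears the former H9 as its fourth substituent. Electronic energies in the gas phase, barriers from the reactant at its lowest located minimum; both levels on geometries from B3LYP-D3(BJ)/def2-SVP. The barrier of this step: 10.3 kcal/mol at B3LYP-D3(BJ)/def2-SVP; 13.8 kcal/mol at ωB97M-V/def2-TZVP; the move, +3.5 kcal/mol. The median move among 141 steps of its class computed alike is +3.7 kcal/mol; the middle eight tenths reach from +2.9 kcal/mol to +4.8 kcal/mol: this step lies inside that span. On a next step computed alike the B3LYP-D3(BJ)/def2-SVP barrier and the class's median together estimate the barrier that ωB97M-V/def2-TZVP would give, allowance 1.1 kcal/mol: no fewer than eight of ten counted steps lay within the allowance. This step's own barriers, 10.3 kcal/mol at B3LYP-D3(BJ)/def2-SVP and 13.8 kcal/mol at ωB97M-V/def2-TZVP, differ by 3.5 kcal/mol; the sum with the median, 14.0 kcal/mol, is 0.2 kcal/mol off, within the allowance. This step is not among the 141 steps counted.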